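`C/C(c1ccc(O[C@@H](C)c2ccccc2)cc1)=[CH:2]\[C:3]([N:1]1[CH2:4]CCC[CH2:6]1)=[O:5]`
`C[c:11]1ccs[c:8]1[C:10](=[O:9])[N:13]1[CH2:7]c2cc(C(=O)Nc3ccccc3)nn2CC[CH2:12]1`

Begin at the bond that turns, the link between a carbonyl carbon and a ring nitrogen: C3-N1 in `C/C(c1ccc(O[C@@H](C)c2ccccc2)cc1)=[CH:2]\[C:3]([N:1]1[CH2:4]CCC[CH2:6]1)=[O:5]`, molecule A, and C10-N13 in `C[c:11]1ccs[c:8]1[C:10](=[O:9])[N:13]1[CH2:7]c2cc(C(=O)Nc3ccccc3)nn2CC[CH2:12]1`, molecule B. In each the step is a turn about the carbon-nitrogen bond in a tertiary amide. Look at the drawings and you find the same frame around each axis: the nitrogen bears the carbonyl and belongs to a ring, and a ring methylene group stands on each side of it, C4 and C6 in molecule A, C7 and C12 in molecule B. The carbonyl oxygen, O5 or O9, marks the side you follow as the bond turns. Behind energies and structures stands a neural network potential named OrbMol v2. Now read what differs at the moving part. In molecule A the ring is a piperidine, and the carbonyl carbon C3 holds the alkene carbon C2, whose partner bears a methyl group and a benzene ring. In molecule B the ring on N13 is fused to a pyrazole: C7 joins the pyrazole directly, while C12 leads into a chain of methylene groups. The carbonyl carbon C10 holds C8 of a thiophene, and C11, beside it in that ring, bears a methyl group. Out at the far ends, molecule A has an ether leading to a phenyl-bearing carbon, and molecule B has a phenyl amide on the pyrazole.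

Take molecule A through its turn. What becomes of the ring carbons on the nitrogen? C4 and C6 of molecule A trade places: C4 is on the side of O5 in the first minimum, C6 in the second minimum. What does the axis itself do? At the transition state C3-N1 of molecule A comes to 1.45 Å; it is 1.36 Å in the first minimum and 1.36 Å in the second minimum. Does the neighbouring bond stay still? C2-C3 of molecule A turns as well on the way. The zero is the starting form, with gas-phase electronic energy. The climb passes a saddle point 16.2 kcal/mol above the start for molecule A. A single starting conformer stands behind each barrier. And the far side of the path? The end minus the start of molecule A is 0.2 kcal/mol, too little to call one the lower.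

Now follow molecule B in the same order. The side of O9 of molecule B is held by C7 in the first minimum and by C12 in the second minimum. At the saddle point C7 and C12 of molecule B straddle the carbonyl plane and lean toward O9. The dihedral angle O9-C10-N13-C12 of molecule B goes from about -155° in the first minimum to 64° at the saddle point and to about 0° in the second minimum. The torsion O9-C10-N13-C7 of molecule B moves from about 5° through -64° at the saddle to about -160°. And here the axis? In the first minimum C10-N13 of molecule B is 1.37 Å, at the transition state 1.45 Å, in the second minimum 1.37 Å. What of the nitrogen? In the first minimum the sum of the three bond angles at N13 of molecule B is 357°, at the saddle point about 335°, in the second minimum 357°. What of the carbonyl? C10-O9 of molecule B reads 1.21 Å in the transition state, against 1.22 Å in the first minimum and 1.22 Å in the second minimum. And the thiophene? The twist about C8-C10 (zero when flat) of molecule B goes from about 50° in the first minimum to about 0° in the transition structure and to about 60° in the second minimum. The group joined through C8-C10 of molecule B turns as well. OrbMol v2 mimics ωB97M-V with def2-TZVPD. Now turn to the energy of this path. The end of molecule B lies at 0.1 kcal/mol against the start, which counts as level. The turn in this drawing climbs over a barrier of 11.0 kcal/mol for molecule B. One saddle point was found per molecule, and others may exist. Which of the drawings crosses at the cheaper price? Molecule B passes over a barrier 5.2 kcal/mol lower than that of molecule A. Hold that gap beside the drawings: an alkene against a thiophene at the carbonyl, a piperidine against a fused ring at the nitrogen. The molecules differ in more than the groups next to the axis.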